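Start with the groups on the reacting atoms. In `CC[N+:5](=[CH2:3])[O-:9]`, N5 carries a positive charge and an ethyl group, and it is joined to two reacting atoms: the methylene end C3 and O9, which carries the negative charge. In `c1ccc([N:4]=[C:7]=[S:2])cc1`, C7 sits between S2 and N4, and N4 bears the phenyl group. Now put the two partners side by side, with the product on the right: `CC[N+:5](=[CH2:3])[O-:9].c1ccc([N:4]=[C:7]=[S:2])cc1>>CC[N:5]1[CH2:3][S:2]/[C:7](=[N:4]\c2ccccc2)[O:9]1`.

The step drawn here, read from left to right, is a 1,3-dipolar cycloaddition of a nitrone to an isothiocyanate. This way round at the carbon-sulfur double bond is one of several ways in which these two partners could add: at either double bond of the isothiocyanate group, and either way round at each; calculation alone does not settle which way such partners take in an experiment.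

Which bonds must change? On the left, C3 and S2 stand in separate molecules, and on the right they are bonded, so C3-S2 forms. O9-C7 forms too. C3-N5 drops to a single bond, and S2-C7 drops to a single bond. The product holds a five-membered ring of N5, C3, S2, C7 and O9, and the phenyl group stays on N4, outside that ring.

So what does the step cost, and what does it release? Here the level is B3LYP-D3(BJ)/def2-SVP in the gas phase, energies are told in electronic energy and a barrier is measured from the separated molecules, save where something else is named. The saddle point and the minima on both sides were optimised at B3LYP-D3(BJ)/def2-SVP, and each of the other levels you meet here is a single point on those geometries. How far does the barrier differ from level to level? And how high is it at each one?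

Take the shifts one at a time, beginning with the first single point: going from B3LYP-D3(BJ)/def2-SVP to B3LYP/6-31G(d)//B3LYP-D3(BJ)/def2-SVP, in electronic energy in the gas phase, raises the barrier, counted from the separated molecules, by 7.2 kcal/mol. The next level shares its basis set with that one: going from B3LYP-D3(BJ)/def2-SVP to B3LYP-D3(BJ)/6-31G(d)//B3LYP-D3(BJ)/def2-SVP, in electronic energy in the gas phase, moves the barrier, counted from the separated molecules, by 0.6 kcal/mol: the two values count as about the same. Two levels remain, and they share a basis set with each other. Take the first of them: going from B3LYP-D3(BJ)/def2-SVP to M06-2X/def2-TZVP//B3LYP-D3(BJ)/def2-SVP, in electronic energy in the gas phase, raises the barrier, counted from the separated molecules, by 3.1 kcal/mol. And the second? Here, going from B3LYP-D3(BJ)/def2-SVP to ωB97M-V/def2-TZVP//B3LYP-D3(BJ)/def2-SVP, in electronic energy in the gas phase, raises the barrier, counted from the separated molecules, by 1.4 kcal/mol.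

Now for the barriers themselves: the barrier in electronic energy above the separated molecules in the gas phase, always with the saddle point and the minima on both sides as optimised at B3LYP-D3(BJ)/def2-SVP, comes to 7.3 kcal/mol at B3LYP-D3(BJ)/def2-SVP, 14.5 kcal/mol at B3LYP/6-31G(d), 6.7 kcal/mol at B3LYP-D3(BJ)/6-31G(d), 10.4 kcal/mol at M06-2X/def2-TZVP and 8.7 kcal/mol at ωB97M-V/def2-TZVP.

What about the two ends of the path? Start at the level of the geometries, where the calculation has a -15.2 kcal/mol reaction energy at B3LYP-D3(BJ)/def2-SVP in the gas phase, in electronic energy, between the separate, relaxed molecules of the two sides. At the first single point you find a -9.9 kcal/mol reaction energy at B3LYP/6-31G(d)//B3LYP-D3(BJ)/def2-SVP in the gas phase, in electronic energy, between the separate, relaxed molecules of the two sides. The next level brings a -17.9 kcal/mol reaction energy at B3LYP-D3(BJ)/6-31G(d)//B3LYP-D3(BJ)/def2-SVP in the gas phase, in electronic energy, between the separate, relaxed molecules of the two sides. Then comes a -19.1 kcal/mol reaction energy at M06-2X/def2-TZVP//B3LYP-D3(BJ)/def2-SVP in the gas phase, in electronic energy, between the separate, relaxed molecules of the two sides. The remaining level gives you a -22.3 kcal/mol reaction energy at ωB97M-V/def2-TZVP//B3LYP-D3(BJ)/def2-SVP in the gas phase, in electronic energy, between the separate, relaxed molecules of the two sides.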